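The ring of atoms in which the bonds change comes out of this reaction: `C[N-:3][N+:8]#[C:2]C(F)(F)F.CC(=O)O[C:7]1=[CH:9]CCC1>>CC(=O)O[C@@:7]12CCC[C@@H:9]1[C:2](C(F)(F)F)=[N:8][N:3]2C`. At the saddle point that ring holds five atoms, C2, N8, N3, C7 and C9, three of them from one molecule and two from the other.

The step drawn here, read from left to right, is a 1,3-dipolar cycloaddition of a nitrile imine to an alkene.

Which molecule brings which atoms? The nitrile imine `C[N-:3][N+:8]#[C:2]C(F)(F)F` brings a chain of three, with N8 standing between C2 and N3. As drawn, C2 is joined to N8 by a triple bond, N8 carries a positive formal charge and N3 a negative one. The alkene `CC(=O)O[C:7]1=[CH:9]CCC1` brings C7 and C9, joined by a double bond. Both belong to a carbocycle of five atoms.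

What sits on these atoms? On the side of the nitrile imine, N3 bears a methyl group and C2 bears a trifluoromethyl group, whose three fluorine atoms all stand on the carbon next to C2. N8 has no substituent, just its two neighbours in the chain. On the side of the alkene, the two carbons differ. C7 bears an acetoxy group, attached through its oxygen, and has a ring methylene as its other neighbour. C9 bears one hydrogen and also has a ring methylene as its other neighbour.

Which atoms are joined to which? C2-C9 forms, so the carbon with the trifluoromethyl group meets the alkene carbon with the hydrogen. N3-C7 forms, so the nitrogen with the methyl group meets the alkene carbon with the acetoxy group. That makes two new bonds, one between two carbons and one between nitrogen and carbon.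

What happens to the multiple bonds? C9-C7 drops to a single bond. C2-N8 drops to a double bond. The two formal charges on N3 and N8 are gone in the product.

What stands at the end? The product `CC(=O)O[C@@:7]12CCC[C@@H:9]1[C:2](C(F)(F)F)=[N:8][N:3]2C` holds two rings that share C7 and C9: the carbocycle of the alkene and a new ring that also contains C2, N8 and N3. C7 now carries the acetoxy group, N3, C9 and its ring methylene, and it has no hydrogen. C9 keeps its hydrogen, and C2 keeps the trifluoromethyl group.

Counted from the complex of the two partners, the energies are electronic, at B3LYP-D3(BJ)/def2-SVP in the gas phase; how far a bond has come is measured by the share made of its change in Wiberg bond order from end to end of the path. 9.5 kcal/mol up to the saddle point, -66.3 kcal/mol from end to end of the path. At the saddle point C2-C9 measures 2.33 Å (bond order 0.24) and N3-C7 measures 2.51 Å (bond order 0.16). 20%: so far, on the mean, the two forming bonds have come at the saddle point; over 273 steps of the class, computed alike, the median is 23%, and the middle eight tenths run from 19% to 26%: this step lies at the lower edge of that span, within a point of its end. These steps split at their median reaction energy, -56.0 kcal/mol: the more downhill half has its saddle points at a median of 22%, the other half at 25%: in this class the bonds have come less far at the saddle points of the more downhill steps; this step is of the more downhill half. Three classes, computed alike and ordered by their median reaction energies, each with that median and, behind it, the median of how far the bonds have come at its saddle points: this step's own class, 273 steps: -56.0 kcal/mol, 23%; 97 steps of the kind a transfer of two hydrogens from an amine borane to a carbonyl group: -15.3 kcal/mol, 38%; 34 steps of the kind a [2+2] cycloreversion of a beta-lactam to an alkene and an isocyanate: +13.8 kcal/mol, 66%. In this step's class the bonds have come within 4 points of the class's median in eight of ten or more of the steps: so much to allow for on a next step of the class; less far the more downhill that next step is.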